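One bond has to be made and one broken in `C(Cn1c([c:3]([Cl:7])nc(c1=O)-c1ncn(C)c1)-c1c(cccc1F)F)(C)C.C[NH:9]C>>c1(c(=O)n(c(-c2c(cccc2F)F)[c:3]([NH+:9](C)C)n1)CC(C)C)-c1ncn(c1)C.[Cl-:7]`: C3-N9 forms and C3-Cl7 breaks. The step is an attack of a neutral amine on a heteroaryl carbon that carries chlorine. In the product N9 carries a formal positive charge and keeps its hydrogen, and chlorine appears as chloride. Two questions are open. How high is the barrier to this change, and what exactly does that word refer to? One saddle point can be quoted as several energies, each of them correct, according to the kind of energy used and the place where the count begins.

A convention has to come before any number: gas-phase electronic energy is meant, counted from the separate molecules, save where noted. A neural network potential named OrbMol v2 supplied the geometries and energies. The step faces a barrier that comes to 30.3 kcal/mol in electronic energy above the isolated molecules. The path was traced from one starting conformer.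

The next question concerns the kind of energy. The free energy here treats low modes after Grimme: the entropy of each vibration is placed between that of a harmonic oscillator and that of a free rotor, the softer the vibration the closer to the rotor, while zero-point energy and enthalpy stay harmonic. What happens to the number on this scale? On the scale of free energy (low modes after Grimme, at 298 K and 1 atm), the barrier counted from the separated molecules lies 14.3 kcal/mol higher than in electronic energy. The step now shows a barrier that comes to 44.6 kcal/mol in free energy above the separate molecules.

From where is the barrier counted? So far the count has concerned two separate molecules, yet the substrate and the dimethylamine also form a bound pair, and that pair offers a zero of its own. The electronic barrier is 9.2 kcal/mol higher from the two partners' complex than from the separate molecules. The step then shows a barrier that comes to 39.5 kcal/mol in electronic energy above the two partners' complex. Beside it stands a barrier that comes to 40.5 kcal/mol in free energy above the partners' complex.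

And where does the step lead? It has a reaction energy that comes to -14.0 kcal/mol in electronic energy from the first minimum to the last, the products staying together as an ion pair (counted from the reactants' complex, not from the separated molecules). The potential was trained to match ωB97M-V in def2-TZVPD. The energy of the saddle point was lowered by three tenths of a kcal/mol, a correction fitted to DFT on steps of this kind.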